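`C=C/[CH:9]=[N+:7](/C)[O-:8].FC(F)(F)[C:1]#[CH:6]>>C=C[C@H:9]1[N:7](C)[O:8][CH:6]=[C:1]1C(F)(F)F`

`CC/[CH:9]=[N+:7](/C)[O-:8].FC(F)(F)[C:1]#[CH:6]>>CC[C@@H:9]1[N:7](C)[O:8][CH:6]=[C:1]1C(F)(F)F`

As drawn, from left to right, either reaction is a 1,3-dipolar cycloaddition of a nitrone to an alkyne.

The single change: the group on C9 of the nitrone is vinyl in the vinyl member and ethyl in the ethyl member; the alkyne and the rest of the nitrone are the same. C9 is one of the reacting atoms, so the varied group sits directly on an atom that takes a new bond. In each nitrone, C9 carries that group and one hydrogen and is double-bonded to N7; N7 carries a methyl group and O8, with a formal positive charge on N7 and a formal negative charge on O8. The vinyl group has its own carbon-carbon double bond, attached to C9, and the ethyl group is saturated. The partner in both is a terminal alkyne: C1 carries a trifluoromethyl group, C6 a hydrogen, and C1-C6 is the triple bond. Two bonds form, C9-C1 and O8-C6. C9-N7 drops to a single bond, and C1-C6 ends as a double bond. Each product is a neutral five-membered ring, running C9, N7, O8, C6, C1, with the methyl group on N7 and the trifluoromethyl group on C1. The varied group stays on C9, now a ring carbon with one hydrogen, and the vinyl group's double bond is still there in its product.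

The numbers compared are electronic energies in the gas phase; both members' barriers are counted from the separated molecules; which barrier is the lower is said only for gaps over 1.0 kcal/mol; both levels use one set of geometries, optimised at B3LYP-D3(BJ)/def2-SVP.

The vinyl member's barrier stands at 9.9 kcal/mol and the ethyl member's at 8.5 kcal/mol at M06-2X/def2-TZVP; the gap is 1.4 kcal/mol, and the lower barrier is the ethyl member's.

At ωB97M-V/def2-TZVP the calculation gives 8.5 kcal/mol for the vinyl member and 7.3 kcal/mol for the ethyl member, a gap of 1.2 kcal/mol with the ethyl member as the lower.

Between M06-2X/def2-TZVP and ωB97M-V/def2-TZVP the two barriers move by -1.4 kcal/mol (the vinyl member) and -1.2 kcal/mol (the ethyl member); the ethyl member's barrier less the vinyl member's makes a gap of -1.4 kcal/mol before the change and of -1.2 kcal/mol after, a move of 0.2 kcal/mol.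

Among 292 counted pairs that 296 reactions of the class form, 1.2 kcal/mol is the median size of a barrier's move and 0.2 kcal/mol that of a gap's; eight of ten gaps move by 0.3 kcal/mol or less; the order that is called at M06-2X/def2-TZVP, in 196 pairs, stands at ωB97M-V/def2-TZVP in 182, is turned round in none and is too close to call in 14; this pair is one of those counted.

Where a further pair of the class comes in, the gap at M06-2X/def2-TZVP stands for the gap at ωB97M-V/def2-TZVP, give or take 0.3 kcal/mol in eight cases of ten; a single barrier is another matter: its median move, 1.2 kcal/mol, is at least twice the gap's, 0.2 kcal/mol; these numbers are on the change of level alone, not on how true either level is.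

The gap of this pair moves by 0.2 kcal/mol, which lies within the 0.3 kcal/mol that covers eight cases of ten; and the order stands: the lower barrier is the ethyl member's at M06-2X/def2-TZVP and at ωB97M-V/def2-TZVP.

How often such an estimate holds was counted on some computed cases of the class; for further cases it may hold less often.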